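Which bonds have to be made and broken? In `CC[S@:4](=O)[O:9][CH2:2][C:8]#[C:1]c1cccc(OC)c1>>CC[S:4](=O)(=[O:9])[C:1](c1cccc(OC)c1)=[C:8]=[CH2:2]` C1-S4 forms and C2-O9 breaks.

The step drawn here, read from left to right, is a [2,3] rearrangement of a propargyl sulfinate to an allenyl sulfone.

What does the reactant hold at its reacting atoms? S4 carries an ethyl group, one doubly bonded oxygen and O9, and it is drawn with a defined configuration. O9 is singly bonded to S4 and to C2, a methylene carbon. C2 is joined to C8, and C8 is joined to C1 by a triple bond. C1 carries a phenyl ring with a methoxy group in the meta position.

Which atoms does the new bond join? It runs from S4 to C1, the alkyne carbon that bears the aryl ring, and C2 is left with no bond to oxygen. At the saddle point the reacting atoms S4, O9, C2, C8 and C1 form a ring of five atoms.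

What is new in the product? O9-S4 rises to a double bond, and S4 now bears two doubly bonded oxygens, the ethyl group and C1, with no configuration drawn. C8-C2 rises to a double bond, and C1-C8, a triple bond in the reactant, is a double bond here. C1, C8 and C2 now make up an allene with C2 as its methylene end, and C1 bears the aryl ring and the sulfonyl group.

Geometries from B3LYP-D3(BJ)/def2-SVP; on them electronic energies in the gas phase, barriers from the reactant at its lowest located minimum. This step's barrier reads 33.6 kcal/mol at B3LYP-D3(BJ)/def2-SVP and 28.3 kcal/mol at ωB97M-V/def2-TZVP, a move by -5.3 kcal/mol. Computed alike, 85 steps of its class show a median move of -4.6 kcal/mol; the middle eight tenths reach from -6.4 kcal/mol to +0.5 kcal/mol: this step lies inside that span. The class's median move, -4.6 kcal/mol, is smaller than the allowance, so it is the allowance that counts; the barrier at ωB97M-V/def2-TZVP of a next step computed alike is estimated by its barrier at B3LYP-D3(BJ)/def2-SVP with the class's median added, give or take 5.1 kcal/mol: eight of ten or more of the steps counted came within the allowance. 5.3 kcal/mol is this step's miss with nothing added, 0.7 kcal/mol its miss with the median added (33.6 kcal/mol gives 29.0 kcal/mol, against 28.3 kcal/mol at ωB97M-V/def2-TZVP); the second is within the allowance. This step is itself among the 85 steps counted.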